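`CCc1cccc([C:2]#[N+:5][S-:9])c1.CO[CH:4]=[CH2:6]>>CCc1cccc([C:2]2=[N:5][S:9][C@@H:4](OC)[CH2:6]2)c1`

`CCc1cccc([C:2]#[N+:5][S-:9])c1.C[CH:4]=[CH2:6]>>CCc1cccc([C:2]2=[N:5][S:9][C@H:4](C)[CH2:6]2)c1`

As drawn, from left to right, either reaction is a 1,3-dipolar cycloaddition of a nitrile sulfide to an alkene.

The dipole is the same in the methoxy member and the methyl member: a benzene ring with an ethyl group carries, meta to that group, the chain C2, N5, S9. C2 is bonded to the ring, N5 bears a formal positive charge and S9 a formal negative charge, and C2-N5 is drawn as a triple bond. The alkene partner has a shared core as well: C4 is its substituted carbon, C6 its methylene end, and C6-C4 its double bond. In the methoxy member this partner is methyl vinyl ether; in the methyl member it is propene.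

The bond changes are the same in the two reactions. Two bonds form, C2-C6 and S9-C4, and no pair of bonded atoms is separated as drawn. C6-C4 drops to a single bond, and C2-N5 is drawn as a double bond in the product.

The one group that is changed stands on C4: a methoxy group, attached through its oxygen, in the methoxy member, and a methyl group in the methyl member. It sits directly on an atom that gains a bond.

Each product contains a five-membered ring in which nitrogen and sulfur are neighbours. Its atoms run C2, N5, S9, C4, C6; the aryl ring remains on C2, and the changed group remains on C4, which also carries one hydrogen.

Gaps of 1.0 kcal/mol or less are left uncalled; all barriers here are electronic energies from one level, B3LYP-D3(BJ)/def2-SVP; both members' barriers are counted from the separated molecules; both media are asked on one set of geometries, optimised in the gas phase.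

The barriers in the gas phase are 4.1 kcal/mol for the methoxy member and 5.1 kcal/mol for the methyl member: 1.0 kcal/mol apart, and so too close to call.

The methoxy member's barrier stands at 5.8 kcal/mol and the methyl member's at 7.4 kcal/mol in a conductor-like polarizable continuum model of acetonitrile; the gap is 1.6 kcal/mol, and the lower barrier is the methoxy member's.

Between the gas phase and the conductor-like model of acetonitrile the two barriers move by +1.7 kcal/mol (the methoxy member) and +2.3 kcal/mol (the methyl member): the gap (the methyl member's barrier less the methoxy member's) goes from +1.0 kcal/mol to +1.6 kcal/mol and so moves by 0.6 kcal/mol.

With 522 pairs of 364 reactions of this class counted, a barrier's move has a median size of 2.9 kcal/mol, a gap's move one of 0.6 kcal/mol, and eight of ten gaps move by no more than 1.2 kcal/mol; of the 284 pairs whose gap is called in the gas phase, the order is kept in the conductor-like model of acetonitrile by 235, turned round by 1 and too close to call for 48; the count holds this pair too.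

For a further pair of this class, take the gap in the gas phase as the estimate of the gap in the conductor-like model of acetonitrile, usually to within 1.2 kcal/mol; the barriers themselves move at least twice as far: 2.9 kcal/mol in the median against 0.6 kcal/mol; what is counted is how the change of medium carries through a pair, not the error of the continuum model.

The gap of this pair moves by 0.6 kcal/mol, which lies within the 1.2 kcal/mol of eight in ten; and an order that cannot be called in the gas phase is called in the conductor-like model of acetonitrile: the lower barrier is the methoxy member's.

How often such an estimate holds was counted on some computed cases of the class; for further cases it may hold less often.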